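Let us put on the board what the forecaster could see, and what not. It had the two structures, `N#Cc1ccc([C@@H:8]([C:9]#[CH:1])[O:7][CH:4]=[CH2:6])cc1` and `N#Cc1ccc([CH:8]=[C:9]=[CH:1][CH2:6][CH:4]=[O:7])cc1`, the list of bonds that change, the level and the medium. It had no energy, no length and no bond order from the calculation.

We read the drawing ourselves. C8 carries the aryl ring with its para cyano group, the alkyne C9-C1, and the ether oxygen O7. O7 is bonded to C4, and C4 to the terminal carbon C6. Going round, C1, C9, C8, O7, C4 and C6 are the six reacting atoms. C6-C1 forms. O7-C8 breaks. C4-O7 rises to a double bond, and C8-C9 rises to a double bond. C6-C4 drops to a single bond, and C9-C1 drops from a triple to a double bond. The product is an allene with an aldehyde at the end of its chain.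

Now the reasoning from the structures alone. The forecaster pictured a single cyclic shift with no intermediate, and it reasoned that the new carbonyl group should supply the driving force. It expected the carbon-oxygen bond to be further along than the carbon-carbon bond, because the oxygen lone pairs should steady some charge separation. The forecaster argued that the aryl ring could spread out whatever character develops at C8, so the breaking bond should be stretched further and the forming contact should stay longer. It thought that the cyano group would blunt that help without cancelling it. The forecaster reasoned that the linear alkyne end should make the ring harder to close, so the barrier should lie above that of the simplest vinyl ether case. As a whole it guessed a central transition state.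

We turn to the saddle point, where the reacting atoms form a ring of six, and begin with the new carbon-carbon contact. The optimised structure has a C6-C1 distance of 2.43 Å at the transition state, against a C6-C1 distance of 1.51 Å at the product end of the path. The blind forecast of 2.30 Å for C6-C1 at the transition state came out 0.13 Å too short, which counts as a hit.

Next the ether bond. It starts from an O7-C8 distance of 1.42 Å at the reactant end of the path, and at the saddle point we find an O7-C8 distance of 1.89 Å at the transition state. On this length, the forecast of 2.05 Å for O7-C8 came out 0.16 Å too long.

Then the energy, with the convention stated once: barriers are counted from the minimum at the reactant end of the path; unless something else is named they are given in enthalpy, in the gas phase, at ωB97X-D/def2-SVP//B3LYP-D3(BJ)/def2-SVP. The climb comes out as a 28.9 kcal/mol barrier in enthalpy above the minimum at the reactant end of the path at ωB97X-D/def2-SVP//B3LYP-D3(BJ)/def2-SVP in the gas phase. For that number, the blind forecast of 28.0 kcal/mol for the barrier in enthalpy above the minimum at the reactant end of the path at ωB97X-D/def2-SVP//B3LYP-D3(BJ)/def2-SVP in the gas phase came out 0.9 kcal/mol too low, which counts as a hit.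

How far have the bonds come at that point? One word on the measure: the bond orders are of Wiberg's kind, in the IAO basis and the charges are IAO charges, at B3LYP-D3(BJ)/def2-SVP. In the computed bond orders, C6-C1 has made 23% of its change in bond order at the transition state, and O7-C8 has made 52% of its change in bond order. The two forming and breaking bonds have made 37% of their change in bond order on average. As to where the saddle point lies along the path, the blind forecast that the transition state would be central does not hold: this is an early transition state.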